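I begin with what the forecaster had. It saw the structures, the bonds that change, the level, the medium and the question asked. It saw no number of the calculation. I take the same drawing: `O=c1c2c(n([CH2:5][C@H:6]([O:2][C:9](=[O:4])C)Cn3ncnc3)cc1C(OCC)=O)ccc(c2)F>>c1(C(OCC)=O)cn(/[CH:5]=[CH:6]/Cn2ncnc2)c2c(cc(F)cc2)c1=O.[O:2]=[C:9](C)[OH:4]`

This is a loss of acetic acid from an acetate.

I read the labels. C5 sits on the ring nitrogen and carries H5. C6 carries O2 of the acetate and a methylene bearing the triazole ring. That triazole is a five-membered ring with three nitrogens. O4 is the carbonyl oxygen of the acetate, on C9. One bond forms: O4-H5. Two bonds break: C6-O2 and C5-H5. C5-C6 turns into a double bond. O2-C9 rises to a double bond. C9-O4 becomes single. The fluorine, the ketone and the ethyl ester appear unchanged on both sides. That is all I take from the drawing.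

Now the forecaster's reasoning, in brief. The forecaster reasoned that a secondary centre at C6 should help the step. It argued that the triazolylmethyl group and the carbon bearing the ring nitrogen should pull electrons inductively. The forecaster expected these two groups to offset much of that help. It thought that H5 would be somewhat more acidic next to the ring nitrogen. The forecaster expected the forming double bond to gain conjugation with that nitrogen, and that should help a little. It assumed that the entropy change would be small. The forecaster concluded that the free energy barrier would stay near the enthalpy barrier.

For the geometry, the forecaster pictured H5 roughly in the middle between C5 and O4. It expected the two distances to be close, with O4-H5 a little the shorter.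

I turn to the calculation.

OrbMol v2 (a neural network potential) yielded both energies and geometries. The potential was fitted to ωB97M-V in def2-TZVPD. Each electronic energy holds a correction from a small network taught on related steps at the potential's target DFT level.

For the energies, gas-phase free energy (low modes treated after Grimme, 1 atm and 298 K) is meant, measured from the path's first minimum.

I go to the height of the step. The calculation finds a 42.2 kcal/mol barrier. The barrier belongs to one starting conformer.

The blind guess of 45.0 kcal/mol for the barrier was 2.8 kcal/mol too high.

For the balance of the step I note a reaction energy of 3.7 kcal/mol between the path's two minima, with the products still together as one complex.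

Next, the geometry. I take the carbon-oxygen bond at C6 now. The reactant has C6-O2 at 1.44 Å at the start of the path, and the computed saddle point shows a C6-O2 distance of 1.90 Å in the transition state.

I want a measure of how far each bond has changed. Here, the Wiberg bond orders were taken from GFN2-xTB.

For the three bonds that form or break, I read a C6-O2 bond order of 0.40 at the saddle, a C5-H5 bond order of 0.38 and an O4-H5 bond order of 0.44.

The three remaining bonds I write down as well: a C9-O4 bond order of 1.40, an O2-C9 bond order of 1.45 and a C5-C6 bond order of 1.35.

Now the hydrogen. I take its carbon side. The reactant has C5-H5 at 1.09 Å at the reactant end of the path, and the saddle point has a C5-H5 separation of 1.40 Å in the transition state.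

The forecast of 1.32 Å for C5-H5 was 0.08 Å too short.

I take its oxygen side. The acid in the product has an O4-H5 length of 0.97 Å at the product end of the path, and the saddle point has O4-H5 of length 1.22 Å in the transition structure.

The forecast of 1.28 Å for O4-H5 lay 0.06 Å too long. The correction enters the electronic energy only, and the thermal terms are the potential's own.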